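What could anyone know before a calculation? The forecaster saw the structures and the bonds that change. No number reached it, neither an energy nor a length. So begin with what the drawing itself holds.

The step as drawn is `C[n:4]1[n:2][n:9][c:5](-c2ccc(-c3cccc([N+](=O)[O-])c3)o2)[n:3]1>>C[N-:4][N+:3]#[C:5]c1ccc(-c2cccc([N+](=O)[O-])c2)o1.[N:2]#[N:9]`. As drawn, from left to right, this step is a loss of dinitrogen from a 2,5-disubstituted tetrazole to a nitrile imine.

Read the ring atom by atom. N4 carries the methyl group and is bonded to N2 and N3, N2 is bonded to N9, N9 to C5, and C5 to N3, which closes a five-membered ring. C5 also carries the furan ring, and the furan ring carries the nitrophenyl group. On the right of the arrow, N2 and N9 make up dinitrogen, while C5, N3 and N4 remain as a chain with N4 as its anionic end. C5-N9 and N4-N2 break. The drawing stops there: it names the bonds and gives no height and no distance.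

Three things have to be known, then: how high the barrier stands, how long the two breaking bonds are at the transition state, and where on the path that state lies. The forecaster reasoned from the ring. It argued that the stabilization of the tetrazole ring would be lost as the strong triple bond of dinitrogen formed, and that these two would decide the height. It thought that conjugation with the furan ring on C5 would lower the barrier a little. It expected the remote nitro group to have small influence. The forecaster reasoned that C5-N9 would stretch a good way, since C5 would take on the cyano-type triple bond and conjugation with its ring would ease the cleavage. It expected N4-N2 to keep partial order until dinitrogen departs. The forecaster judged that both bonds would be stretched beyond their ring values without being severed, and that the transition state would be central.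

Each of these claims needs its number, and a number needs its terms. What follows is electronic energy at ωB97M-V/def2-TZVP on geometries from B3LYP-D3(BJ)/def2-SVP in the gas phase wherever nothing else is named, with each barrier counted from the reactant at its lowest located minimum.

Is there a single saddle point to speak of? The transition state shows a single imaginary frequency of 429i cm-1. The path runs in one stage.

How high does it stand, and does the answer depend on the method? Keeping the structures of the saddle point and of the minima on both sides as B3LYP-D3(BJ)/def2-SVP gave them, the barrier in electronic energy above the reactant at its lowest located minimum in the gas phase is 43.9 kcal/mol at B3LYP-D3(BJ)/def2-SVP, 40.3 kcal/mol at B3LYP-D3(BJ)/def2-TZVP, 52.9 kcal/mol at PBE0-D3(BJ)/def2-SVP, 52.1 kcal/mol at ωB97X-D/def2-TZVP and 51.9 kcal/mol at ωB97M-V/def2-TZVP. The blind forecast of 42.0 kcal/mol for the barrier in electronic energy above the reactant at its lowest located minimum at ωB97M-V/def2-TZVP//B3LYP-D3(BJ)/def2-SVP in the gas phase lies 9.9 kcal/mol under the calculated value.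

And the two ends of the step? The calculation puts between them a reaction energy of 25.4 kcal/mol in electronic energy between the separate, relaxed molecules of the two sides at ωB97M-V/def2-TZVP//B3LYP-D3(BJ)/def2-SVP in the gas phase.

Now the distances, one bond at a time. The ring starts with C5-N9 measuring 1.36 Å at the reactant end of the path. The optimised structure has C5-N9 measuring 1.81 Å at the transition state. The forecast of 2.05 Å for C5-N9 is 0.24 Å longer than the calculated value.

The other breaking bond needs the same two figures. The ring holds N4-N2 measuring 1.33 Å at the reactant end of the path. The saddle structure has N4-N2 measuring 2.12 Å at the transition state. The forecast of 1.95 Å for N4-N2 is 0.17 Å shorter than the calculated value.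

A distance alone leaves open how much bond remains, so bond orders have to be asked for. The bond orders are of Wiberg's kind, in the IAO basis and the charges are IAO charges, at B3LYP-D3(BJ)/def2-SVP. The bond order of N4-N2 at the transition state, 0.36, is smaller than that of C5-N9, 0.52. The other ring bonds show C5-N3 with a bond order of 1.81 at the transition state, N2-N9 with a bond order of 2.49 and N3-N4 with a bond order of 1.44.

What does the motion across the saddle consist of? Of the stretching of the two breaking bonds in the imaginary mode, C5-N9 makes up 78%.

Has charge moved on the methyl-bearing nitrogen? The reactant has N4 with a charge of 0.15 e at the reactant end of the path, and the saddle structure has N4 with a charge of -0.15 e at the transition state.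

One question remains: how far along the path does this structure lie? C5-N9 has covered 61% of the way to its product bond order. N4-N2 has covered 73% of the way to its product bond order. On average the two breaking bonds stand at 67% of their change in bond order. The blind forecast that the transition state would be central does not hold: the saddle point is late.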